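In `C=[C:5](/[N:1]=[CH:6]/N(C)C)[O:3]C` the carbon C5 carries three groups: a methylene end joined by a double bond, a methoxy group bound through O3, and N1. N1 sits between C5 and C6, singly bonded to C5 and doubly bonded to C6. C6 carries one hydrogen and a dimethylamino group, and the molecule is a formamidine with a methoxy-bearing vinyl group on its imine nitrogen. The step leads to `C=[C:5]=[N:1][CH:6](N(C)C)[O:3]C`. A class means here the same pattern of bonds that form, break or change their order, between the same elements; its members are steps of two public data sets, computed anew.

Four bonds are in play here, and they all lie among four atoms: O3, C5, N1 and C6. The methoxy group leaves C5 and passes across to C6, with its methyl group still on O3. C5-O3 breaks and C6-O3 forms. The carbon-nitrogen double bond of the starting material shifts by one position along the chain: C6-N1 drops to a single bond, and C5-N1 rises to a double bond. At the saddle point the reacting atoms form a ring of four atoms, in the sequence O3, C5, N1, C6. The methylene end, the dimethylamino group and the hydrogen on C6 take no part in the bond changes, and each stays on the atom that bears it in the starting material. The product is a ketenimine: its new feature is a run of two adjacent double bonds, from the methylene carbon to C5 and from C5 to N1, and its C6 is now a saturated carbon bearing hydrogen, methoxy, dimethylamino and N1.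

Both barriers are electronic energies in the gas phase, counted from the minimum at the reactant end of the path, on geometries from B3LYP-D3(BJ)/def2-SVP. This step's barrier reads 64.1 kcal/mol at B3LYP/def2-SVP and 62.3 kcal/mol at B3LYP-D3(BJ)/def2-SVP, a move by -1.8 kcal/mol. That move has a median of -0.7 kcal/mol in its class (72 steps computed alike) and runs from -1.3 kcal/mol to -0.2 kcal/mol in eight of ten: this step lies under the lower end of that span. Add the class's median to a barrier at B3LYP/def2-SVP: in eight of ten or more of these steps the sum lay within 0.6 kcal/mol of the barrier at B3LYP-D3(BJ)/def2-SVP; on a next step of the class allow for as much. This step's own sum, 63.4 kcal/mol, misses its barrier at B3LYP-D3(BJ)/def2-SVP by 1.1 kcal/mol: more than the allowance; taken as it is, the barrier at B3LYP/def2-SVP misses that at B3LYP-D3(BJ)/def2-SVP by 1.8 kcal/mol; this step is itself among the 72 steps counted.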